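What is on the page before anything is claimed? The drawing is this: `S=C(Nc1cccc(c1)-c1oc(nn1)S)NC[CH:7]=[CH2:5].C1(CCCCC1)[C:6]#[N+:1][O-:4]>>c1cc(-c2oc(S)nn2)cc(c1)NC(=S)NC[C@H:7]1[O:4][N:1]=[C:6]([CH2:5]1)C1CCCCC1`.

The reaction is a cycloaddition of a nitrile oxide to a terminal alkene.

The substrate carries a terminal alkene, with C5 as its methylene carbon and C7 as its inner carbon. A methylene group joins C7 to a thiourea nitrogen. The other thiourea nitrogen bears a benzene ring, and that ring carries an oxadiazole with a thiol group. In the cyclohexyl nitrile oxide, C6 is bonded to N1, N1 is bonded to O4, and the cyclohexyl ring stands on C6. The drawing demands two new bonds: C5-C6 forms and C7-O4 forms. The product holds a new five-membered ring.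

What has to be settled from these structures? A barrier and two lengths at the saddle point. The forecaster was shown the structures, the changing bonds, the method and the questions, but no number. The forecaster judged the alkene to be essentially unactivated. It thought the cyclohexyl group would slightly raise the barrier by making the dipole less electrophilic. The forecaster reasoned that the thiourea and the oxadiazole thiol would have little direct electronic influence on the reacting atoms. It argued that the thiourea hydrogens could reach the oxygen of the nitrile oxide in the reactants. That contact should be weakened at the saddle point, and the barrier should rise with that loss. The forecaster concluded with a single figure for the barrier.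

The forecaster expected C5-C6 to be the shorter of the two new bonds at the transition state. It reasoned that C5 was the more accessible terminus and that this bond would carry most of the orbital interaction. The forecaster expected C7-O4 to be the longer one. It reasoned that C7 was substituted and that the oxygen would interact at longer range.

What stands behind the numbers that can test this? The coordinates and energies were computed with the neural network potential OrbMol v2. The potential approximates ωB97M-V with def2-TZVPD. A small network trained on similar steps at the potential's target DFT level corrected geometries and energies alike. For all that comes below, the zero is the complex of the two partners, in gas-phase electronic energy.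

How large is the barrier, then? The calculation yields a 17.7 kcal/mol barrier. The blind forecast of 17.0 kcal/mol for the barrier came out 0.7 kcal/mol too low. A single conformer and arrangement of the partners was followed, and a lower one is not ruled out.

And what separates the two sides in energy? The step comes with a -43.5 kcal/mol reaction energy from one end of the path to the other.

How far have the old bonds given way at the transition state? That question needs a definition: GFN2-xTB supplied charges and Wiberg bond orders. The saddle point carries a bond order of 1.69 for C5-C7 at the saddle point, a bond order of 2.11 for C6-N1 and a bond order of 1.36 for N1-O4. The new bonds get the same measure, a bond order of 0.27 for C5-C6 beside a bond order of 0.20 for C7-O4.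

Bond orders alone leave the distances open, so each new bond needs a yardstick. For the carbon-carbon bond the yardstick is C5-C6 at 1.51 Å at the path's product end. Against that stands C5-C6 at 2.19 Å at the saddle point. The forecast of 2.22 Å for C5-C6 ended up 0.03 Å too long.

The carbon-oxygen bond is measured in the same manner, with C7-O4 of length 1.44 Å at the path's end. The computed saddle point has a C7-O4 separation of 2.22 Å. The forecast of 2.42 Å for C7-O4 lay 0.20 Å too long.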